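`O=[C:2]=[CH:1]Br.CCC[CH:4]=[O:6]>>CCC[C@@H:4]1[C@@H:1](Br)[C:2](=O)[O:6]1`

`O=[C:2]=[CH:1]Br.FC(F)[CH:4]=[O:6]>>O=[C:2]1[C@H:1](Br)[C@@H:4](C(F)F)[O:6]1`

The two reactions shown share their class: either one, taken from left to right as drawn, is a [2+2] cycloaddition of a ketene with a carbonyl compound to a beta-lactone.

Only one thing differs between the two drawings: the propyl member carries a propyl group on C4, where the difluoromethyl member carries a difluoromethyl group. On the left-hand side of each reaction stand two separate molecules. One, in both members, is bromoketene, with C1 holding the bromine and double-bonded to C2, and C2 double-bonded to its oxygen. The other is the aldehyde, with C4 double-bonded to O6. On the right-hand side stands a single molecule, a four-membered ring made of C1, C2, O6 and C4. Two bonds are new there: C1-C4 and C2-O6. C1-C2 drops to a single bond, and C4-O6 drops to a single bond. The changed group sits directly on C4, one of the atoms whose bonds change, on both sides of the arrow.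

Lower means further towards the negative; at 1.0 kcal/mol or less apart, two reaction energies are too close to call; reactants and products keep the structures optimised at B3LYP-D3(BJ)/def2-SVP, where their harmonic frequencies are computed as well; for both members the reaction energy is taken between the separate, relaxed molecules of the two sides, right-hand side less left-hand side; neither the level nor the medium changes: each number is a reaction energy at B3LYP-D3(BJ)/def2-SVP in the gas phase; zero-point correction means adding, for each molecule, the energy that its harmonic vibrations keep at absolute zero.

In electronic energy the reaction energy of the propyl member is -35.8 kcal/mol and that of the difluoromethyl member -40.4 kcal/mol; the difluoromethyl member's reaction energy is the lower of the two, by 4.6 kcal/mol.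

The reaction energies in the zero-point-corrected energy are -30.9 kcal/mol (the propyl member) and -35.7 kcal/mol (the difluoromethyl member), so that the difluoromethyl member lies 4.8 kcal/mol lower.

The difference, the difluoromethyl member's reaction energy less the propyl member's, is what a formal exchange would cost or give: the difluoromethyl member's reaction forwards together with the propyl member's backwards.

On going from electronic energy to the zero-point-corrected energy the reaction energy of the propyl member shifts by +4.9 kcal/mol, the one of the difluoromethyl member by +4.7 kcal/mol; the difference reads -4.6 kcal/mol in electronic energy and -4.8 kcal/mol in the zero-point-corrected energy and so changes by 0.2 kcal/mol.

In this class, where 461 pairs of 357 reactions are counted, 0.2 kcal/mol is the median size of a difference's change, 4.8 kcal/mol that of a reaction energy's shift; in eight pairs out of ten the change is 0.4 kcal/mol or less; for the 393 pairs that can be ranked in electronic energy, the ranking in the zero-point-corrected energy is the same in 388, reversed in none and too close to call in 5; this pair was itself counted.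

On a further pair from this class, the difference in electronic energy is kept as the estimate in the zero-point-corrected energy, with 0.4 kcal/mol either way covering eight cases out of ten; of the 393 ranked pairs the ranking survives in 388; single reaction energies are shifted at least twice as much, 4.8 kcal/mol against 0.2 kcal/mol in the median; the 0.4 kcal/mol reflects how the differences scatter, not how accurate the harmonic treatment is.

For this pair the rule is off by 0.2 kcal/mol, a miss within the 0.4 kcal/mol that covers eight pairs in ten; in electronic energy as in the zero-point-corrected energy, the lower reaction energy belongs to the difluoromethyl member.

How often such an estimate holds was counted on some computed cases of the class; for further cases it may hold less often.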